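Student: For `C=CCOc1c(O)cc(cc1)/C=C(/C(N[C@H]1[C@H](CCC[C@H]1O)[OH:1])=O)C.c1[n+:3](ccn1C)[C:9](C)=O.CC(=O)[O-:2]>>C=CCOc1ccc(/C=C(/C(N[C@@H]2[C@@H](CCC[C@@H]2[O:1][C:9](C)=O)O)=O)C)cc1O.[OH:2]C(=O)C.c1n(c[n:3]c1)C`, how hard is this step, and what do the bonds look like at the top of the climb?

Tutor: The forecaster thought that the acetyl methylimidazolium would be a very strong electrophile. The drawing shows an acyl transfer from an acyl imidazolium ion to an alcohol, with a carboxylate taking the proton. Let us read the drawing slowly. The substrate carries a six-membered ring of carbon atoms with two hydroxyl groups. O1 belongs to one of those groups, and H1 sits on it. C9 is the acetyl carbon, bonded to N3 of the cationic ring. The acetate brings O2. O1-C9 and H1-O2 form, while C9-N3 and O1-H1 break.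

The forecaster had the structures, the changing bonds, the method and the questions, but no number. The forecaster reasoned that the cationic ring nitrogen would be an excellent leaving group, and that it would give the carbonyl little donation. The forecaster concluded that this should favour a low barrier. Against this, the forecaster pictured a tightly bound ion pair in the gas phase. Acetate should be held there by strong electrostatic attraction to the cation. That attraction would have to be partly given up as the alcohol oxygen moved in. From these two opposing effects the forecaster inferred one figure for the barrier.

Two lengths came next. The forecaster reasoned that O1-C9 should be longer than a normal single bond but should have made real progress, because the alcohol would be a poor nucleophile until substantial deprotonation had occurred. The forecaster argued that strongly basic acetate in the gas phase would pull hard on H1, so O1-H1 should be clearly stretched.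

Now we can turn to the calculation. The neural network potential OrbMol v2 supplied both geometries and energies. The potential was built to copy ωB97M-V/def2-TZVPD. Electronic energies were corrected by a small network trained on like steps at the potential's target DFT level. On energies, barriers are counted from the minimum on the reactant side, in gas-phase electronic energy; in that minimum the molecules form a single complex. For this step the computation finds a barrier of 7.7 kcal/mol. The blind forecast of 14.0 kcal/mol for the barrier ended up 6.3 kcal/mol too high. The step as a whole comes with a reaction energy of -16.6 kcal/mol between the two end minima, with the products together as one complex. Just one starting arrangement and conformer of the partners was followed.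

Next, look at the top of the climb itself. The bond orders are Wiberg values, computed with GFN2-xTB. The bonds around the oxygen of the substrate show O1-C9 with a bond order of 0.47 in the transition state and O1-H1 with a bond order of 0.36. The remaining pair shows H1-O2 with a bond order of 0.47 and C9-N3 with a bond order of 0.79.

Lengths give a second view of the same structures. The bond to the leaving ring appears as C9-N3 at 1.46 Å in the path's first minimum and C9-N3 at 1.53 Å at the saddle. The bond that the acetate makes to the proton appears as H1-O2 at 1.17 Å at the saddle point and H1-O2 at 0.99 Å at the path's product end.

That leaves the two bonds the forecaster gave lengths for. The bond to the acetyl carbon appears as O1-C9 at 1.35 Å in the path's last minimum and O1-C9 at 1.77 Å at the saddle point. The forecast of 1.75 Å for O1-C9 turned out 0.02 Å too short. The hydroxyl bond appears as O1-H1 at 1.00 Å in the path's first minimum and O1-H1 at 1.24 Å at the transition state. The guess of 1.25 Å for O1-H1 proved 0.01 Å too long. Zero-point energy is left out of the electronic energies, while a hydrogen moves in this step. The drawing leaves out a hydrogen bond from the former H1 to a hydroxyl oxygen (four bonds from O1), present at the end. Not drawn is a hydrogen bond at the start and at the saddle point, from a hydroxyl hydrogen of the substrate that stays on its atom to O2. At the end of this path the imidazole has left the carbon; a shallow tetrahedral adduct on the way is not ruled out at the reference level.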